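`C[SiH:1](C)[CH2:5]/[CH:4]=[CH:9]/c1cccc([N+](=O)[O-])c1>>C[SiH:1](C)[C@H:9](c1cccc([N+](=O)[O-])c1)[CH:4]=[CH2:5]`

`CC(C)(C)/[CH:9]=[CH:4]/[CH2:5][SiH:1](C)C>>CC(C)(C)[C@H:9]([SiH:1](C)C)[CH:4]=[CH2:5]`

Taken from left to right as drawn, the one reaction is a 1,3-silyl shift of an allylsilane and so is the other.

The single change between the two structures is the group on C9: a 3-nitrophenyl group in the 3-nitrophenyl member, a tert-butyl group in the tert-butyl member. On each left-hand side, Si1, which bears two methyl groups and a hydrogen, is bonded to the methylene carbon C5. C5 is bonded to C4, and the double bond C4-C9 is drawn trans, with C5 at one end and the varied group at the other. Each right-hand side is an isomer of its left-hand side: Si1 is bonded to C9, and the double bond lies between C4 and the terminal carbon C5. The same bonds change in both members. Si1-C9 is a new bond, and Si1-C5 is lost. C4-C9 drops to a single bond, and C5-C4 rises to a double bond. On the right-hand side, C9 carries four different substituents and is drawn as a stereocentre. On both sides the varied group stands directly on C9, an atom whose bonds change. On the left-hand side, C9, C4 and C5 separate it from Si1; on the right-hand side, C9 alone does. The tert-butyl group joins C9 through its quaternary carbon, which bears three methyl groups. The 3-nitrophenyl group joins C9 through a ring carbon, and its nitro group stands meta to that carbon.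

Both reaction energies are defined alike: the difference between the reactant and the product, each at its lowest located minimum, with the left-hand side subtracted; lower means more negative or less positive, and a lower member is named only where the two differ by more than 1.0 kcal/mol; neither the kind of energy nor the level changes: each number is an electronic reaction energy at B3LYP-D3(BJ)/def2-SVP; the four numbers rest on the structures optimised in the gas phase. The 3-nitrophenyl member's reaction energy in the gas phase amounts to 5.5 kcal/mol, the tert-butyl member's to 4.2 kcal/mol: the tert-butyl member is lower in reaction energy by 1.3 kcal/mol. In a conductor-like polarizable continuum model of toluene the 3-nitrophenyl member shows a reaction energy of 5.5 kcal/mol, the tert-butyl member one of 4.2 kcal/mol; the difference comes to 1.3 kcal/mol, and the lower value belongs to the tert-butyl member. The tert-butyl member's reaction energy less the 3-nitrophenyl member's equals the energy of an exchange on paper, in which the tert-butyl member's reaction runs forwards and the 3-nitrophenyl member's backwards. Between the gas phase and the conductor-like model of toluene the shifts in reaction energy are 0.0 kcal/mol for the 3-nitrophenyl member, 0.0 kcal/mol for the tert-butyl member: the difference stays at -1.3 kcal/mol, the same to the tenth. Within the class (241 counted pairs from 183 reactions), by size, reaction energies shift by 0.1 kcal/mol in the median and differences change by 0.1 kcal/mol; eight in ten differences change by no more than 0.3 kcal/mol; for the 133 pairs that can be ranked in the gas phase, the ranking in the conductor-like model of toluene is the same in 127, reversed in none and too close to call in 6; this pair is part of that count. If a further pair from the class is to be judged, estimate the difference in the conductor-like model of toluene by the one in the gas phase; eight times out of ten the two lie within 0.3 kcal/mol; the ranking is kept in 127 of 133 ranked pairs; single reaction energies are shifted no more than differences in this class: 0.1 kcal/mol against 0.1 kcal/mol in the median; whether the continuum model is right in itself, these counts do not say. In this pair the difference is the same to the tenth at both settings, within the rule's 0.3 kcal/mol; in the gas phase as in the conductor-like model of toluene, the lower reaction energy belongs to the tert-butyl member.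

How often such an estimate holds was counted on some computed cases of the class; for further cases it may hold less often.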